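`Cl/[CH:6]=[CH:1]\[CH:2]=[CH2:9].N#C/[CH:4]=[CH:8]/Cl`

Let us put the bonds on the board. C9-C4 forms and C6-C8 forms. Those are the two new sigma bonds between the diene `[CH2:9]=[CH:2]/[CH:1]=[CH:6]\Cl` and its partner `N#C/[CH:4]=[CH:8]/Cl`. Inside the diene, C9-C2 drops to a single bond and C1-C6 drops to a single bond, while C2-C1 rises to a double bond. In the other molecule, C4-C8 drops to a single bond. Written with labels, the whole step is `Cl/[CH:6]=[CH:1]\[CH:2]=[CH2:9].N#C/[CH:4]=[CH:8]/Cl>>N#C[C@H:4]1[CH2:9][CH:2]=[CH:1][C@H:6](Cl)[C@@H:8]1Cl`.

What do the drawn structures tell us? C6 carries a chlorine and C9 is the plain methylene end of the diene. In the partner, C4 bears the cyano group and C8 bears a chlorine. So the chlorinated carbon of one molecule is joined to the chlorinated carbon of the other, and the product `N#C[C@H]1CC=C[C@H](Cl)[C@@H]1Cl` has the two chlorines on neighbouring ring carbons, with the cyano-bearing carbon next to them. At the saddle point the reacting atoms form a ring of six atoms, and the approach is endo.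

The saddle point and the minima on both sides are optimised at B3LYP-D3(BJ)/def2-SVP, and every other level we write down is a single point on those geometries. Our questions are these. How high is the barrier at the level of the geometries? What do the other two levels make of the same structures? How much energy does each level assign to the reaction as a whole? By how much does each barrier differ from the one we started with?

Here is our convention for the energies: barriers are counted from the separated molecules; unless something else is named they are given in electronic energy, in the gas phase, at B3LYP-D3(BJ)/def2-SVP.

For the barriers we write one line across the board: on the geometries optimised at B3LYP-D3(BJ)/def2-SVP, the saddle point's and those of the minima on both sides, the barrier in electronic energy above the separated molecules in the gas phase comes to 21.8 kcal/mol at B3LYP-D3(BJ)/def2-SVP, 25.7 kcal/mol at B3LYP-D3(BJ)/def2-TZVP and 28.7 kcal/mol at ωB97X-D/6-311+G(d,p).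

Now the reaction energies, in the same order of levels. At the level of the geometries the calculation finds a reaction energy of -44.5 kcal/mol in electronic energy between the separate, relaxed molecules of the two sides at B3LYP-D3(BJ)/def2-SVP in the gas phase. Next to it we write a reaction energy of -37.2 kcal/mol in electronic energy between the separate, relaxed molecules of the two sides at B3LYP-D3(BJ)/def2-TZVP//B3LYP-D3(BJ)/def2-SVP in the gas phase. The third entry is a reaction energy of -47.5 kcal/mol in electronic energy between the separate, relaxed molecules of the two sides at ωB97X-D/6-311+G(d,p)//B3LYP-D3(BJ)/def2-SVP in the gas phase.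

That leaves the shifts of the barrier. For the second level on our line, set against B3LYP-D3(BJ)/def2-SVP, B3LYP-D3(BJ)/def2-TZVP//B3LYP-D3(BJ)/def2-SVP raises the barrier, counted from the separated molecules, by 4.0 kcal/mol, both in electronic energy in the gas phase. For the third, set against B3LYP-D3(BJ)/def2-SVP, ωB97X-D/6-311+G(d,p)//B3LYP-D3(BJ)/def2-SVP raises the barrier, counted from the separated molecules, by 7.0 kcal/mol, both in electronic energy in the gas phase.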